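`[H]/[N:2]=[NH+:5]\[N:9]=[CH:6]\[O-]`

N2-H6 forms and C6-H6 breaks. That is my whole list of bonds made and broken, and I start from it. The step is `[H]/[N:2]=[NH+:5]\[N:9]=[CH:6]\[O-]>>O=[C:6]=[N:9][NH:5][NH2:2]`.

I read the reactant `[H]/[N:2]=[NH+:5]\[N:9]=[CH:6]\[O-]`. H6 sits on C6. C6 also carries the negatively charged oxygen and is joined to N9. N9 is joined to N5, which bears the positive formal charge and one hydrogen. N5 is joined to N2, the chain end, with one hydrogen of its own.

Now the product `O=[C:6]=[N:9][NH:5][NH2:2]`. H6 has moved to N2, which now holds two hydrogens. The formal charges are gone. N5-N2 drops to a single bond in the drawing. C6 has given up its hydrogen and stands between oxygen and N9 with a double bond on each side.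

I count the atoms that take part: H6, C6, N9, N5, N2. At the saddle point these reacting atoms form a ring of five atoms. I accept that and move on.

The hydrogen travels from one end of the chain to the other. How high is the barrier for that? And how much does the answer depend on the level at which I ask? I need a convention here: the level is B3LYP-D3(BJ)/def2-SVP in the gas phase and the energies are given in electronic energy, unless something else is named; a barrier is counted from the minimum at the reactant end of the path. The saddle point and the minima on both sides were optimised at that level, and every other level is a single point on those geometries.

I take the barriers in order of the level names. The calculation gives this: on the geometries optimised at B3LYP-D3(BJ)/def2-SVP, the saddle point's and those of the minima on both sides, the barrier in electronic energy above the minimum at the reactant end of the path in the gas phase comes to 30.4 kcal/mol at B3LYP-D3(BJ)/def2-SVP, 30.6 kcal/mol at B3LYP/def2-SVP, 33.3 kcal/mol at M06-2X/def2-TZVP and 31.3 kcal/mol at ωB97M-V/def2-TZVP.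

Next the reaction energies, same order. At the geometry's own level the calculation gives a reaction energy in electronic energy between the minima at the two ends of the path at B3LYP-D3(BJ)/def2-SVP in the gas phase that comes to -12.9 kcal/mol. With the dispersion term left out it gives a reaction energy in electronic energy between the minima at the two ends of the path at B3LYP/def2-SVP//B3LYP-D3(BJ)/def2-SVP in the gas phase that comes to -13.3 kcal/mol. The next level gives a reaction energy in electronic energy between the minima at the two ends of the path at M06-2X/def2-TZVP//B3LYP-D3(BJ)/def2-SVP in the gas phase that comes to -16.9 kcal/mol. The fourth level gives a reaction energy in electronic energy between the minima at the two ends of the path at ωB97M-V/def2-TZVP//B3LYP-D3(BJ)/def2-SVP in the gas phase that comes to -16.3 kcal/mol.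

Now the shifts of the barrier against the geometry's own level. What does the dispersion term do? The calculation says that at B3LYP-D3(BJ)/def2-SVP, in electronic energy, the D3(BJ) dispersion term moves the barrier, counted from the minimum at the reactant end of the path, by 0.3 kcal/mol, which counts as about the same. Then the two other levels, one at a time. Set against B3LYP-D3(BJ)/def2-SVP, M06-2X/def2-TZVP//B3LYP-D3(BJ)/def2-SVP raises the barrier, counted from the minimum at the reactant end of the path, by 2.9 kcal/mol, both in electronic energy in the gas phase. Set against B3LYP-D3(BJ)/def2-SVP, ωB97M-V/def2-TZVP//B3LYP-D3(BJ)/def2-SVP moves the barrier, counted from the minimum at the reactant end of the path, by 1.0 kcal/mol, which counts as about the same, both in electronic energy in the gas phase.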